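A nitrone and an alkyne, so a five-membered ring: that is what the forecaster thought on seeing the two structures. The forecaster reasoned that the methylene end of the nitrone lies open to attack. It reasoned that the cyclopropyl group on nitrogen would stay a spectator. The forecaster judged the alkyne to be polarized by its methoxy group. The carbon-carbon contact was expected to be the tighter of the two new contacts at the saddle point, and the oxygen-carbon contact was expected to be the wider one. For the barrier, the forecaster assumed a moderate value typical of nitrones with alkynes, and it reasoned that part of the cost would come from bringing two molecules together. The forecaster argued that a reaction giving two new sigma bonds should release much free energy, so the transition state should come early.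

Now I go through it myself, step by step. I name the players: partner A is `[CH2:9]=[N+:5]([O-:2])C1CC1`, which bears O2, N5 and C9, and partner B is `[CH:3]#[C:4]OC`, which bears C3 and C4. I read the drawn structures. C9 is the methylene carbon, doubly bonded to N5. N5 carries the cyclopropyl ring and O2. C4 bears the methoxy group, and C3 is the terminal carbon of the triple bond. Two bonds form. C9-C4 forms. O2-C3 forms. In the product C9-N5 drops to a single bond. The triple bond becomes the double bond of the new ring. The reacting atoms at the saddle point make a ring of five atoms. I commit to that and move on.

What does the path look like? In the calculation the path runs in one stage. The saddle point carries a single imaginary frequency of 414i cm-1. That settles which structure I am measuring.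

Next, the geometry. I take the carbon-carbon contact. The optimised saddle point has C9-C4 at 2.09 Å at the transition state. On this length: the forecast of 2.20 Å for C9-C4 is 0.11 Å longer than the calculated value and counts as a hit. Then the oxygen-carbon contact. There I find O2-C3 at 2.28 Å. The forecast of 2.40 Å for O2-C3 is 0.12 Å longer than the calculated value and counts as a hit.

How far have the bonds come? I need a convention here: the charges are IAO charges and the bond orders are of Wiberg's kind, in the IAO basis, at B3LYP-D3(BJ)/def2-SVP. With that fixed, C9-C4 stands at 37% of its change in bond order at the transition state, and O2-C3 stands at 25% of its change in bond order. I also note that on average the two forming bonds stand at 31% of their change in bond order. As to where the saddle point sits along the way, the blind forecast that the transition state would be early holds: the transition state is early.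

Now the energies. One convention before any of them: what follows is free energy (low modes after Grimme, 1 M) at ωB97M-V/def2-TZVP on geometries from B3LYP-D3(BJ)/def2-SVP in the gas phase wherever nothing else is named, with each barrier counted from the separated molecules. I look at the far side of the hill. The ring closure comes with a reaction energy in free energy (low modes after Grimme, 1 M) between the separate, relaxed molecules of the two sides at ωB97M-V/def2-TZVP//B3LYP-D3(BJ)/def2-SVP in the gas phase that comes to -39.4 kcal/mol. Then the hill itself, which is the question I have kept for the end. The computed climb is a barrier in free energy (low modes after Grimme, 1 M) above the separated molecules at ωB97M-V/def2-TZVP//B3LYP-D3(BJ)/def2-SVP in the gas phase that comes to 25.9 kcal/mol. Set against that number, the blind forecast of 22.0 kcal/mol for the barrier in free energy (low modes after Grimme, 1 M) above the separated molecules at ωB97M-V/def2-TZVP//B3LYP-D3(BJ)/def2-SVP in the gas phase lies 3.9 kcal/mol under the calculated value.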